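`CO[C:5](=[CH2:9])[O:8][CH2:3][C:1](c1ccccc1Cl)=[CH2:7]`

In the reactant, C5 carries a methoxy group, a double bond to the methylene end C9 and a single bond to O8. O8 is also bonded to the methylene carbon C3. C3 is bonded to C1, which bears a double bond to the methylene end C7 and a phenyl ring with a chlorine ortho to C1. The step as drawn is `CO[C:5](=[CH2:9])[O:8][CH2:3][C:1](c1ccccc1Cl)=[CH2:7]>>CO[C:5]([CH2:9][CH2:7][C:1](c1ccccc1Cl)=[CH2:3])=[O:8]`. As drawn, from left to right, this step is a Claisen-type [3,3]-sigmatropic rearrangement of an allyl vinyl or allyl aryl ether, sulfide or amine. Setting the two sides against each other, C9-C7 forms and O8-C3 breaks. C5-O8 rises to a double bond, and C3-C1 rises to a double bond. C9-C5 drops to a single bond, and C1-C7 drops to a single bond. In the product, C5 belongs to an ester group and C1 still bears the chlorinated ring. At the transition state the reacting atoms form a ring of six atoms, chair in shape.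

How high is the barrier to this step? What becomes of that figure as one kind of energy replaces another, and from which starting point is it counted?

Throughout, unless the sentence names something else, read every energy as electronic energy at ωB97M-V/def2-TZVP on geometries from B3LYP-D3(BJ)/def2-SVP in the gas phase and every barrier as measured from the reactant at its lowest located minimum. The reference figure is a 23.1 kcal/mol barrier above the reactant at its lowest located minimum, in electronic energy at ωB97M-V/def2-TZVP//B3LYP-D3(BJ)/def2-SVP in the gas phase. Zero-point energy comes next, with a 21.9 kcal/mol barrier above the reactant at its lowest located minimum, in electronic energy with zero-point energy at ωB97M-V/def2-TZVP//B3LYP-D3(BJ)/def2-SVP in the gas phase. Enthalpy brings a 21.7 kcal/mol barrier above the reactant at its lowest located minimum, in enthalpy at ωB97M-V/def2-TZVP//B3LYP-D3(BJ)/def2-SVP in the gas phase. The harmonic free energy brings a 22.8 kcal/mol barrier above the reactant at its lowest located minimum, in free energy (harmonic, 1 atm) at ωB97M-V/def2-TZVP//B3LYP-D3(BJ)/def2-SVP in the gas phase. Beside this stands a comparison made at the level of the geometries: the barrier, counted from the reactant at its lowest located minimum, moves by 0.3 kcal/mol when free energy (harmonic, 1 atm) takes the place of electronic energy at B3LYP-D3(BJ)/def2-SVP in the gas phase: the two values count as about the same. The treatment of the low modes gives a 22.3 kcal/mol barrier above the reactant at its lowest located minimum, in free energy (low modes after Grimme, 1 atm) at ωB97M-V/def2-TZVP//B3LYP-D3(BJ)/def2-SVP in the gas phase.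

A standard state names the reference concentration of a dissolved species at which its free energy is quoted. On that footing, the harmonic treatment gives a 22.8 kcal/mol barrier above the reactant at its lowest located minimum, in free energy (harmonic, 1 M) at ωB97M-V/def2-TZVP//B3LYP-D3(BJ)/def2-SVP in the gas phase. The low-mode treatment on the same footing gives a 22.3 kcal/mol barrier above the reactant at its lowest located minimum, in free energy (low modes after Grimme, 1 M) at ωB97M-V/def2-TZVP//B3LYP-D3(BJ)/def2-SVP in the gas phase.

Where, then, does the count begin? The minimum at the reactant end of the path is a starting point of its own, and the count from it comes to an 18.6 kcal/mol barrier above the minimum at the reactant end of the path, in electronic energy at ωB97M-V/def2-TZVP//B3LYP-D3(BJ)/def2-SVP in the gas phase.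

The step shows a reaction energy that comes to -40.8 kcal/mol between the minima at the two ends of the path, in electronic energy at B3LYP-D3(BJ)/def2-SVP in the gas phase. The calculation also finds a reaction energy that comes to -42.1 kcal/mol between the minima at the two ends of the path, in electronic energy at ωB97M-V/def2-TZVP//B3LYP-D3(BJ)/def2-SVP in the gas phase.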